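Both paths start from the same two molecules, the ketene `O=C=C(Cl)Cl` and the alkyne `C#CCC#N`, and both end in a four-membered ring that holds a ketone, a carbon-carbon double bond and a carbon bearing two chlorines. With labels on the reacting atoms, the partners read `O=[C:1]=[C:9](Cl)Cl` and `N#CC[C:3]#[CH:8]`. On the ketene side, C1 is the carbonyl carbon and C9 carries both chlorines. On the alkyne side, C8 is the terminal carbon with its hydrogen, and C3 carries the methylene group that leads to the cyano group. The cyano group takes part in no bond change as drawn, and the oxygen stays on C1 in both products. To close the ring, C1 and C9 must each be tied to one alkyne carbon, so two bonds form on each path. In both products C9-C1 drops to a single bond, and the link between C3 and C8, drawn triple in the alkyne, is drawn double in the ring.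

The fork lies in which alkyne carbon meets which ketene carbon. The substituted carbon to carbonyl carbon path is drawn `O=[C:1]=[C:9](Cl)Cl.N#CC[C:3]#[CH:8]>>N#CC[C:3]1=[CH:8][C:9](Cl)(Cl)[C:1]1=O`: C1-C3 forms and C9-C8 forms, and the chain ends up on the ring carbon beside the carbonyl. The unsubstituted carbon to carbonyl carbon path is drawn `O=[C:1]=[C:9](Cl)Cl.N#CC[C:3]#[CH:8]>>N#CC[C:3]1=[CH:8][C:1](=O)[C:9]1(Cl)Cl`: C1-C8 forms and C9-C3 forms, and the chain ends up on the ring carbon beside C9. The two products are isomers, with the same atoms in a different ring order. A synthetic chemist looking at such a pair wants to know what separates them.

Before going on, bond orders are Wiberg bond orders in the IAO basis, at B3LYP-D3(BJ)/def2-SVP. Three things are open. At each transition state, how far has each of the two new bonds come? How high is each barrier? And do the two paths differ in their saddle points, or in the products they reach?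

Start with the path that joins C1 to C3. The optimised structure has 2.82 Å for C9-C8 and 1.78 Å for C1-C3 at the transition state of the substituted carbon to carbonyl carbon path. Which of these two bonds has come further? At the transition state of the substituted carbon to carbonyl carbon path, C1-C3 is further along than C9-C8.

Now the other pairing, where C1 meets C8 and C9 meets C3. The optimised structure here has 2.86 Å for C9-C3 and 1.79 Å for C1-C8 at the transition state of the unsubstituted carbon to carbonyl carbon path. Which of these two bonds has come further? At the transition state of the unsubstituted carbon to carbonyl carbon path, C9-C3 is less advanced than C1-C8.

Next comes the height of each path. Energies are given in electronic energy at ωB97M-V/def2-TZVP//B3LYP-D3(BJ)/def2-SVP in the gas phase and a barrier is counted from the separated molecules, unless something else is named. Set side by side, the barrier in electronic energy above the separated molecules at ωB97M-V/def2-TZVP//B3LYP-D3(BJ)/def2-SVP in the gas phase on the substituted carbon to carbonyl carbon path, 20.5 kcal/mol, and that on the unsubstituted carbon to carbonyl carbon path, 20.1 kcal/mol, are about the same. Put as a single gap, the barrier in electronic energy above the separated molecules at ωB97M-V/def2-TZVP//B3LYP-D3(BJ)/def2-SVP in the gas phase of the unsubstituted carbon to carbonyl carbon path and that of the substituted carbon to carbonyl carbon path lie 0.4 kcal/mol apart, which counts as about the same. On that gap, the unsubstituted carbon to carbonyl carbon path and the substituted carbon to carbonyl carbon path lie too close to name a winner.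

What can be said of the two saddle points themselves? Where do they sit along their paths? The transition state is early in both paths. And how do the two new bonds share the work on each path? The two paths are about the same in the mean share of their change in bond order that the two forming bonds have made and the synchronicity, all at the transition state.

As drawn, the two products differ in the ring neighbour of the carbon that bears the chain: the carbonyl carbon in one ring, the carbon with the two chlorines in the other. Now the energies of those two rings. The reaction energy in electronic energy between the separate, relaxed molecules of the two sides at ωB97M-V/def2-TZVP//B3LYP-D3(BJ)/def2-SVP in the gas phase on the substituted carbon to carbonyl carbon path, -56.5 kcal/mol, is higher than that on the unsubstituted carbon to carbonyl carbon path, -57.6 kcal/mol.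

A final look at the barriers uses the level behind the geometries, and there the barrier in electronic energy above the separated molecules at B3LYP-D3(BJ)/def2-SVP in the gas phase on the unsubstituted carbon to carbonyl carbon path, 12.7 kcal/mol, is lower than that on the substituted carbon to carbonyl carbon path, 13.8 kcal/mol.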